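Notes to self on one step, drawn as `c1csc(/[CH:6]=[CH:2]/[CH:8]=[CH2:7])c1.C=CC(=O)[CH:5]=[CH2:9]>>C=CC(=O)[C@@H:5]1[C@H:6](c2cccs2)[CH:2]=[CH:8][CH2:7][CH2:9]1`.

First thought on seeing the structures: the thienyl ring on C6 should raise the donor ability of the four-carbon chain. The forecaster reasoned that the carbonyl group should pull electron density out of C5 and even more strongly out of C9. The forecaster judged this a complementary donor-acceptor pairing that should make the addition noticeably easier than the parent hydrocarbon case. The forecaster expected the usual entropic price of bringing two molecules into one ordered arrangement to be charged all the same, and it reasoned that the barrier should come from weighing those two effects.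

The two new bonds were not expected to be equally advanced. The forecaster argued that C7-C9 should be the shorter and more developed bond because it would join two unsubstituted terminal carbons. C9 was expected to be the most electrophilic site of the ketone. The forecaster reasoned that C6-C5 should be clearly longer because both of its carbons would be more hindered, and it thought the thienyl group should stabilize a delay in bonding there. The forecaster concluded that the transition state should lie early because the polarized pairing should lower the barrier and the bonds should still be long.

As drawn, from left to right, this step is a Diels-Alder reaction.

Partner A is `[CH2:7]=[CH:8]/[CH:2]=[CH:6]/c1cccs1`, which bears C2, C6, C7 and C8, and partner B is `C=CC(=O)[CH:5]=[CH2:9]`, which bears C5 and C9.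

Reading the drawing: C7 and C9 are both methylene ends, C6 carries the thienyl ring and C5 carries the carbonyl group. The ketone has two vinyl groups on its carbonyl carbon. One of them, made of C5 and C9, reacts, and the other is still a vinyl group in the product. C7-C9 and C6-C5 are the two bonds that form. C8-C2 rises to a double bond, and C7-C8, C2-C6 and C9-C5 each drop to a single bond. Going round the product ring, the six carbons are C5, C6, C2, C8, C7 and C9. The optimised transition state is endo, with the carbonyl group s-cis to the reacting C9-C5 double bond and the reacting atoms in a ring of six.

Now the energies. What follows is free energy (low modes after Grimme, 1 atm) at ωB97M-V/def2-TZVP on geometries from B3LYP-D3(BJ)/def2-SVP in the gas phase, with each barrier counted from the separated molecules, wherever nothing else is named.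

For the frontier orbitals the calculation has the HOMO of partner A at -5.6 eV at B3LYP-D3(BJ)/def2-SVP and the LUMO of partner B at -2.3 eV at B3LYP-D3(BJ)/def2-SVP. The gap from the HOMO of partner A to the LUMO of partner B at B3LYP-D3(BJ)/def2-SVP, 3.3 eV, is smaller than the gap from the HOMO of partner B to the LUMO of partner A at B3LYP-D3(BJ)/def2-SVP, 5.3 eV.

The cost of reaching the saddle point splits into two distortions and one interaction. The 15.2 kcal/mol of electronic energy to distort partner A, the 9.9 kcal/mol of electronic energy to distort partner B and the electronic interaction energy of -20.8 kcal/mol between them add up to the barrier of 4.3 kcal/mol in electronic energy above the separated molecules at B3LYP-D3(BJ)/def2-SVP in the gas phase. The electronic distortion energy of partner A at B3LYP-D3(BJ)/def2-SVP in the gas phase, 15.2 kcal/mol, is larger than that of partner B, 9.9 kcal/mol.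

Moving to free energy, the calculation puts the step at a barrier of 28.5 kcal/mol at ωB97M-V/def2-TZVP//B3LYP-D3(BJ)/def2-SVP in the gas phase, in free energy (low modes after Grimme, 1 atm), above the separated molecules. The blind forecast of 25.0 kcal/mol for the barrier in free energy (low modes after Grimme, 1 atm) above the separated molecules at ωB97M-V/def2-TZVP//B3LYP-D3(BJ)/def2-SVP in the gas phase came out 3.5 kcal/mol too low. Across the step as a whole, the calculation then has a reaction energy of -22.9 kcal/mol at ωB97M-V/def2-TZVP//B3LYP-D3(BJ)/def2-SVP in the gas phase, in free energy (low modes after Grimme, 1 atm), between the separate, relaxed molecules of the two sides.

On to the geometry of the saddle point. The optimised structure has C7-C9 measuring 2.01 Å at the transition state; the forecast of 2.14 Å for C7-C9 came out 0.13 Å too long, which counts as a hit.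

For the bond between the two substituted carbons, the structure shows C6-C5 measuring 2.76 Å. The forecast of 2.58 Å for C6-C5 came out 0.18 Å too short. For scale, the new bonds end up with C7-C9 measuring 1.54 Å at the product end of the path and C6-C5 measuring 1.59 Å.

Bond orders are Wiberg bond orders in the IAO basis and charges are IAO charges, at B3LYP-D3(BJ)/def2-SVP.

How far have the bonds come? The saddle point carries a bond order of 0.50 for C7-C9 at the transition state and a bond order of 0.14 for C6-C5. Along the old chain it has a bond order of 1.37 for C8-C2 and a bond order of 1.41 for C7-C8. The remaining two drawn changes stand at a bond order of 1.49 for C2-C6 and a bond order of 1.43 for C9-C5. Charge crosses between the molecules too: partner A has given up 0.15 e of charge at the transition state, and partner B has taken up 0.15 e of charge at the transition state.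

The path runs in two stages through a single transition state, with no minimum between them. Along the path C7-C9 changes before C6-C5. C7-C9 stands at 48% of its change in bond order at the transition state, and C6-C5 stands at 15% of its change in bond order. On average the two forming bonds stand at 32% of their change in bond order.

The blind forecast that the transition state would be early holds: the saddle point is early.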